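The bonds to be made in `CC[N+:1](=[CH2:4])[O-:6].CCN(C)[C:9]#[N:7]>>CCN(C)[C:9]1=[N:7][CH2:4][N:1](CC)[O:6]1` are C4-N7 and O6-C9, while C4-N1 drops to a single bond and N7-C9 drops from a triple to a double bond. The step drawn here, read from left to right, is a 1,3-dipolar cycloaddition of a nitrone to a cyano group. The nitrone `[CH2:4]=[N+:1]([O-:6])CC` is an overall neutral molecule with two formal charges, positive on N1 and negative on O6. N1 carries an ethyl group and a single bond to O6, and its double bond runs to C4, a methylene end with two hydrogens. The other reactant, `CCN(C)[C:9]#[N:7]`, has its cyano group as C9 and N7. C9 also carries an amino nitrogen with one ethyl and one methyl group, and N7 is a terminal atom with no substituent. The methylene carbon C4 is joined to the terminal nitrogen N7, and the negatively charged oxygen O6 to the cyano carbon C9. The product `CC[N:1]1[CH2:4][N:7]=[C:9](N(C)CC)[O:6]1` is a five-membered ring with no formal charges, in which C4 stands between N1 and N7, and C9 stands between N7 and O6, with the amino group on C9 outside the ring. A solvent model enters by single points alone, on the geometries optimised in the gas phase; all barriers rest on electronic energies from B3LYP-D3(BJ)/def2-SVP; barriers are heights above the separated molecules. For this step a barrier of 5.8 kcal/mol in the gas phase stands beside one of 12.1 kcal/mol in a conductor-like polarizable continuum model of acetonitrile; the shift with the change of medium is +6.3 kcal/mol. Taking the 57 counted steps of the class together, a median shift of +4.1 kcal/mol is found, and a span of +1.6 kcal/mol to +6.2 kcal/mol for eight of ten; this step belongs to those counted and lies above that span. As for a further step of this class, its barrier in the gas phase plus 4.1 kcal/mol stands for the one in the conductor-like model of acetonitrile; the margin that goes with the estimate is 2.5 kcal/mol, the span's greatest distance from the median; the margin speaks of the shift alone and leaves open whether the continuum model is right; the margin of this class is larger than half of its median shift (2.5 kcal/mol against 4.1 kcal/mol): in eight of ten counted steps the barrier shifts the same way, by +1.6 kcal/mol at one end and +6.2 kcal/mol at the other, so the class gives the direction and not the size. Taking this step as the case, 5.8 kcal/mol plus 4.1 kcal/mol is 9.9 kcal/mol; in the conductor-like model of acetonitrile the calculation finds 12.1 kcal/mol, a distance of 2.2 kcal/mol, inside the margin; with nothing added the gap would be 6.3 kcal/mol; a step past the span's end nearer the median may still be inside the margin, which goes by the longer side.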